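`COC(OC)[S@@+:6]([CH2-:4])[C:5](C)(C)[CH3:2]>>COC(OC)[S:6][CH3:4].C[C:5](C)=[CH2:2]`

`C[C:5](C)([S@@+:6](c1ccc(C#N)cc1)[CH2-:4])[CH3:2]>>N#Cc1ccc([S:6][CH3:4])cc1.C[C:5](C)=[CH2:2]`

The pair shown is made of two reactions of a single class: each time, from left to right as drawn, an alpha',beta elimination of a free sulfonium ylide over five centres, the ylide carbon taking the beta hydrogen, giving an alkene and a sulfide.

In both reactions the left-hand side is a single molecule, a sulfonium ylide: S6 carries a formal positive charge and is bonded to C4, a methylene carbon with a formal negative charge, and to C5, the central carbon of a tert-butyl group. C2 is one of the three methyl carbons on C5, and H2 is a hydrogen on C2. The right-hand side of each reaction is two separate molecules without formal charges, a sulfide and an alkene. The alkene holds C5 and C2; the sulfide holds S6 and C4. Three bonds are drawn as changing in both reactions: H2-C4 forms, making C4 a methyl carbon on S6; H2-C2 breaks; C5-S6 breaks. C2-C5 rises to a double bond. The one changed group is the remaining substituent on S6. In the dimethoxymethyl member it is a carbon bearing one hydrogen and two methoxy groups; in the 4-cyanophenyl member it is a benzene ring with a cyano group para to S6. In each member this group sits directly on S6, an atom whose bonds change, on the left-hand side and in the sulfide on the right-hand side. The cyano group stands further off, on the ring. The alkene carries no part of the changed group.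

The structures of reactants and products were optimised once, in the gas phase, and both media use them; only the medium changes; the reaction energies stay electronic and at B3LYP-D3(BJ)/def2-SVP; two reaction energies within 1.0 kcal/mol of each other are too close to call; otherwise the more negative one is named as the lower; right-hand side less left-hand side, taken between the separate, relaxed molecules of the two sides: that is either member's reaction energy. In the gas phase the dimethoxymethyl member shows a reaction energy of -32.8 kcal/mol, the 4-cyanophenyl member one of -34.2 kcal/mol; the 4-cyanophenyl member's reaction energy is the lower of the two, by 1.4 kcal/mol. In a conductor-like polarizable continuum model of toluene, -33.3 kcal/mol is computed as the reaction energy of the dimethoxymethyl member, -34.7 kcal/mol as that of the 4-cyanophenyl member; the difference comes to 1.4 kcal/mol, and the lower value belongs to the 4-cyanophenyl member. Subtracting the dimethoxymethyl member's reaction energy from the 4-cyanophenyl member's gives the energy of a formal exchange: the 4-cyanophenyl member's reaction forwards, the dimethoxymethyl member's backwards. The shifts from the gas phase to the conductor-like model of toluene are -0.5 kcal/mol (the dimethoxymethyl member) and -0.5 kcal/mol (the 4-cyanophenyl member); the difference is -1.4 kcal/mol both times: unchanged to the tenth. For 45 counted pairs from 38 reactions of the class, the median shift of a reaction energy is 0.5 kcal/mol in size, the median change of a difference 0.2 kcal/mol; eight in ten differences change by 0.5 kcal/mol or less; for the 33 pairs that can be ranked in the gas phase, the ranking in the conductor-like model of toluene is the same in 32, reversed in none and too close to call in 1; this pair was itself counted for the class. Given a further pair from this class, take the difference as it stands in the gas phase and use that value in the conductor-like model of toluene: eight pairs out of ten stay within 0.5 kcal/mol; the ranking is kept in 32 of 33 ranked pairs; single reaction energies are shifted at least twice as much, 0.5 kcal/mol against 0.2 kcal/mol in the median; the accuracy of the continuum model is not what these counts test. In this pair the difference is the same to the tenth at both settings, within the rule's 0.5 kcal/mol; and the 4-cyanophenyl member keeps the lower reaction energy from the gas phase to the conductor-like model of toluene.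

How often such an estimate holds was counted on some computed cases of the class; for further cases it may hold less often.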